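Two bonds have to be made in `COC(=O)[c:7]1c(=O)o[cH:2][cH:6][cH:4]1.CC(=O)N[CH:5]=[CH2:1]>>COC(=O)[C@@:7]12C(=O)O[C@@H:2]([CH:6]=[CH:4]1)[C@H:5](NC(C)=O)[CH2:1]2`: C7-C1 and C2-C5, each joining a ring carbon of the pyrone to a carbon of the alkene. As drawn, from left to right, this step is a Diels-Alder reaction of a 2-pyrone with an alkene. The first reactant is an unsaturated lactone whose ring holds one oxygen, a carbonyl carbon and four further carbons. The second is an acetamide with a vinyl group on its nitrogen. The product is a single molecule, a bridged bicyclic lactone in which two bridgehead carbons are linked by three bridges of two atoms each. C7 and C2 are the bridgeheads. No connection between two atoms on the reactant side is gone on the product side; what is lost is double-bond character. With the pyrone drawn in alternating double and single bonds, C7-C4 drops to a single bond and C6-C2 drops to a single bond. C4-C6 rises to a double bond. In the alkene, C1-C5 drops to a single bond. The ester group stands on C7, which carries no hydrogen and is a quaternary carbon on the product side. C2 carries the ring oxygen and one hydrogen. C5 carries the amide nitrogen and one hydrogen, and C1 is the methylene end. C7-C1 links the carbon with the ester group to the methylene end, and C2-C5 links the carbon with the ring oxygen to the carbon with the nitrogen. C7, C2 and C5 are stereocentres in the product as drawn. For both reaction energies the reactant side's energy is taken off the product side's: a difference between the separate, relaxed molecules of the two sides; the class is one in which two molecules become one; everything here is at B3LYP-D3(BJ)/def2-SVP in the gas phase, the geometries and harmonic frequencies too; each species counts as an ideal gas at 1 atm, 298.15 K. For this step the calculation gives a reaction energy of -23.1 kcal/mol in electronic energy and of -4.7 kcal/mol in free energy: its correction is +18.4 kcal/mol. +15.1 kcal/mol is the entropy term by itself: two freely moving molecules have become one, which trades translation and rotation for vibration; the remaining +3.3 kcal/mol of the correction comes from zero-point energy and thermal enthalpy. Class aside, over 22,021 computed steps in which two molecules become one, none larger than 28 non-hydrogen atoms, the median of the corrections is +18.1 kcal/mol and four in five fall between +16.1 kcal/mol and +19.7 kcal/mol; for a similar step of a class not counted here: add 18.1 kcal/mol to its electronic reaction energy; margin 2.0 kcal/mol. That margin comes from the classes counted, most of them cycloadditions, and does not hold for every class: many steps that join two molecules add only about 15 kcal/mol. For the 317 steps counted in this class alone the correction has a median of +18.8 kcal/mol and spans +18.1 kcal/mol to +19.5 kcal/mol in four cases of five; this step's own correction lies inside that range. For a further step of the class: add 18.8 kcal/mol to its electronic reaction energy to obtain the one in free energy; margin 0.7 kcal/mol, as far as that range reaches from the median; a margin here is on the correction alone, not on the reaction energy's own accuracy. On this step, by the count of molecules alone, -23.1 kcal/mol plus 18.1 kcal/mol gives -5.0 kcal/mol, 0.3 kcal/mol from the computed -4.7 kcal/mol: inside the count's margin of 2.0 kcal/mol. With the class known, -23.1 kcal/mol plus 18.8 kcal/mol comes to -4.3 kcal/mol, which leaves 0.4 kcal/mol to the computed -4.7 kcal/mol, inside the class's margin of 0.7 kcal/mol; of the two the rule by the count of molecules lands nearer.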